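`[N-:1]=[N+:7]=[O:2].COC(OC)[C:8](C)=[CH2:6]`

Take a ring of five atoms: N1, N7 and O2 from `[N-]=[N+]=O`, and C6 and C8 from the double bond of `C=C(C)C(OC)OC`. The whole step as drawn is `[N-:1]=[N+:7]=[O:2].COC(OC)[C:8](C)=[CH2:6]>>COC(OC)[C@:8]1(C)[N:1]=[N:7][O:2][CH2:6]1`. Two bonds form, O2-C6 at the methylene end and N1-C8 at the substituted carbon, and the drawn product is a five-membered ring, `COC(OC)[C@@:8]1(C)[CH2:6][O:2][N:7]=[N:1]1`. C6-C8 drops to a single bond, and O2-N7 drops to a single bond as well.

Now the one change. In the second reaction the partner is `[CH2:6]=[C:8](C)CC#N`, with the product `C[C@@:8]1(CC#N)[CH2:6][O:2][N:7]=[N:1]1`. C8 keeps its methyl group in both reactions, and the other group on C8 is dimethoxymethyl in one and cyanomethyl in the other. The varied group therefore sits directly on an atom that gains a bond.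

What has to be known? How high is the barrier in each member? What happens at each transition state? Where does each reaction end?

The barrier needs a convention: unless something else is named, barriers are counted from the separated molecules and given in electronic energy, in the gas phase, at ωB97M-V/def2-TZVP//B3LYP-D3(BJ)/def2-SVP. In the calculation, from the cyanomethyl member to the dimethoxymethyl member the barrier in electronic energy above the separated molecules at ωB97M-V/def2-TZVP//B3LYP-D3(BJ)/def2-SVP in the gas phase goes down by 2.3 kcal/mol, from 30.5 kcal/mol to 28.2 kcal/mol.

A sceptic stops at that number and asks about the bonds. The one to ask about is N1-C8, at the carbon that bears the varied group. Then comes O2-C6, at the methylene end, one bond away from that carbon. How far has each come at the saddle point, and how evenly? Here by bond order is meant the Wiberg bond order in the IAO basis, at B3LYP-D3(BJ)/def2-SVP. For the two forming bonds, the two members are about the same in the mean share of their change in bond order that the two forming bonds have made, the share of its change in bond order that O2-C6 has made, the share of its change in bond order that N1-C8 has made and the synchronicity, all at the transition state. Along the path, the transition state is central in both members.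

Where does the step end for each member? At the far side of the path, the reaction energy in electronic energy between the separate, relaxed molecules of the two sides at ωB97M-V/def2-TZVP//B3LYP-D3(BJ)/def2-SVP in the gas phase for the dimethoxymethyl member, -13.2 kcal/mol, is lower than that for the cyanomethyl member, -11.4 kcal/mol.

Does the barrier comparison depend on the method used for the energies? A second reading comes from the method that made the geometries: the barrier in electronic energy above the separated molecules at B3LYP-D3(BJ)/def2-SVP in the gas phase for the cyanomethyl member, 25.1 kcal/mol, is higher than that for the dimethoxymethyl member, 22.8 kcal/mol.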